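`[N-:2]=[N+:7]=[O:6].COC(=O)O[C:9]1=[CH:8]CCCC1`

Nitrous oxide, `[N-]=[N+]=O`, is the partner in both reactions, and each alkene is a six-membered ring with one group on C9 and a hydrogen on C8. In the methoxycarbonyloxy member, drawn as `[N-:2]=[N+:7]=[O:6].COC(=O)O[C:9]1=[CH:8]CCCC1>>COC(=O)O[C@@:9]12CCCC[C@@H:8]1[O:6][N:7]=[N:2]2`, an oxygen atom of the group is bonded directly to C9. In the acetoxymethyl member, drawn as `[N-:2]=[N+:7]=[O:6].CC(=O)OC[C:9]1=[CH:8]CCCC1>>CC(=O)OC[C@:9]12CCCC[C@H:8]1[O:6][N:7]=[N:2]2`, a methylene carbon stands between C9 and the ester oxygen. The new bonds are O6-C8 and N2-C9, and the C8-C9 and O6-N7 double bonds drop to single bonds. The varied group therefore stands on an atom that gains a bond.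

The forecaster reasoned that the occupied orbital of the alkene would feed the empty orbital of the dipole. A raised occupied orbital should lower the barrier. It thought that the directly attached oxygen would raise that orbital more effectively than the remote acetoxymethyl arm. Conjugation of that oxygen with its own carbonyl should dampen the donation somewhat. The forecaster judged that nitrogen closing onto the oxygen-bearing carbon would be an imperfect match of polarity. It reasoned that positive character at C9 would recover part of the advantage. The acetoxymethyl alkene was expected to offer neither a raised occupied orbital nor cation stabilization at C9. The forecaster concluded that the methoxycarbonyloxy member would have the lower barrier by a clear margin.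

The level is ωB97M-V/def2-TZVP//B3LYP-D3(BJ)/def2-SVP in the gas phase, the energies are given in electronic energy and a barrier is counted from the separated molecules, unless something else is named. The blind forecast that the methoxycarbonyloxy member would have the lower barrier does not hold: the barrier in electronic energy above the separated molecules at ωB97M-V/def2-TZVP//B3LYP-D3(BJ)/def2-SVP in the gas phase for the methoxycarbonyloxy member, 32.5 kcal/mol, is higher than that for the acetoxymethyl member, 29.2 kcal/mol. As for the size of the gap, the blind forecast of 2.5 kcal/mol for the gap by which the methoxycarbonyloxy member would lie below the other, both barriers taken in electronic energy above the separated molecules at ωB97M-V/def2-TZVP//B3LYP-D3(BJ)/def2-SVP in the gas phase, came out 5.8 kcal/mol too large. In the calculation, the barrier in electronic energy above the separated molecules at ωB97M-V/def2-TZVP//B3LYP-D3(BJ)/def2-SVP in the gas phase of the methoxycarbonyloxy member lies 3.3 kcal/mol above that of the acetoxymethyl member.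

Bond orders are Wiberg bond orders in the IAO basis and charges are IAO charges, at B3LYP-D3(BJ)/def2-SVP. At C9, where the varied group stands, the charge on C9 at the transition state of the acetoxymethyl member, 0.01 e, is more negative than that at the transition state of the methoxycarbonyloxy member, 0.20 e. At its neighbour C8, the charge on C8 at the transition state of the methoxycarbonyloxy member, -0.09 e, is more negative than that at the transition state of the acetoxymethyl member, -0.06 e. For the two forming bonds and the atoms that close onto the ring carbons, the two members are about the same in the mean share of their change in bond order that the two forming bonds have made, the charge on O6, the charge on N2 and the synchronicity, all at the transition state. The transition state is central in both members. At the end of the step, the reaction energy in electronic energy between the separate, relaxed molecules of the two sides at ωB97M-V/def2-TZVP//B3LYP-D3(BJ)/def2-SVP in the gas phase for the acetoxymethyl member, -13.2 kcal/mol, and that for the methoxycarbonyloxy member, -12.3 kcal/mol, are about the same. For comparison, the barrier in electronic energy above the separated molecules at B3LYP-D3(BJ)/def2-SVP in the gas phase for the acetoxymethyl member, 23.2 kcal/mol, is lower than that for the methoxycarbonyloxy member, 26.8 kcal/mol.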